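`CC(C)O[C@@H:8]1[C:1](C)=[CH:3][S:9]1>>CC(C)O/[CH:8]=[C:1](\C)[CH:3]=[S:9]`

`C[C:1]1=[CH:3][S:9][C@H:8]1c1ccoc1>>C/[C:1]([CH:3]=[S:9])=[CH:8]\c1ccoc1`

As drawn, from left to right, either reaction is a four-electron ring opening of a 2H-thiete.

In the isopropoxy member and the 3-furyl member alike, the reactant is built on a four-membered ring of one sulfur atom and three carbon atoms, and that ring carries a methyl group. The ring runs from S9 to C8, on to C1 and C3, and back to S9. C1 and C3 share the ring double bond; C1 carries the methyl group, C3 a hydrogen, and C8, the saturated ring carbon, a hydrogen and the varied group. S9-C8 breaks, and no new bond forms between atoms that were apart. S9-C3 rises to a double bond, C1-C8 rises to a double bond, and C3-C1 drops to a single bond. The isopropoxy member has an isopropoxy group on C8, attached through its oxygen. The 3-furyl member has there a 3-furyl group, attached through a carbon of the furan ring. In both members, this group sits directly on a reacting atom, the carbon that loses its bond to sulfur. The products are open-chain thioaldehydes ending in S9: an enol ether in the isopropoxy member, an alkenyl furan in the 3-furyl member.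

No lower barrier is named where the two lie within 1.0 kcal/mol; the barriers are given in electronic energy, in the gas phase; either member's barrier starts from the reactant at its lowest located minimum; one set of geometries, from B3LYP-D3(BJ)/def2-SVP, serves both levels.

The isopropoxy member comes to a barrier of 8.8 kcal/mol at B3LYP-D3(BJ)/def2-SVP, the 3-furyl member to one of 17.3 kcal/mol: the isopropoxy member has the lower barrier, by 8.5 kcal/mol.

For the isopropoxy member the barrier at B3LYP-D3(BJ)/def2-TZVP is 9.1 kcal/mol, for the 3-furyl member it is 17.1 kcal/mol; the isopropoxy member's is the lower by 8.0 kcal/mol.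

From B3LYP-D3(BJ)/def2-SVP to B3LYP-D3(BJ)/def2-TZVP the isopropoxy member's barrier moves by +0.3 kcal/mol and the 3-furyl member's by -0.2 kcal/mol; taken as the 3-furyl member's barrier less the isopropoxy member's, the gap is +8.5 kcal/mol at B3LYP-D3(BJ)/def2-SVP and +8.0 kcal/mol at B3LYP-D3(BJ)/def2-TZVP, a move of 0.5 kcal/mol.

Among 114 counted pairs that 91 reactions of the class form, the median size of a barrier's move is 0.2 kcal/mol, that of a gap's move 0.3 kcal/mol; 0.6 kcal/mol or less is the move of eight gaps in ten; of the 72 pairs whose gap is called at B3LYP-D3(BJ)/def2-SVP, the order at B3LYP-D3(BJ)/def2-TZVP is the same in 66, the reverse in none and too close to call in 6; this pair is among those counted.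

With a further pair of the class in view, the gap at B3LYP-D3(BJ)/def2-SVP carries over to B3LYP-D3(BJ)/def2-TZVP as it is, within 0.6 kcal/mol in eight cases of ten; a single barrier moves no further here than a gap: 0.2 kcal/mol in the median against 0.3 kcal/mol; none of these numbers says how accurate either level is.

For this pair the gap's move is 0.5 kcal/mol: within the 0.6 kcal/mol that covers eight cases of ten; the isopropoxy member has the lower barrier at B3LYP-D3(BJ)/def2-SVP and at B3LYP-D3(BJ)/def2-TZVP alike: the order holds.

How often such an estimate holds was counted on some computed cases of the class; for further cases it may hold less often.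

The barriers are better taken from ωB97M-V/def2-TZVP, which on the same geometries gives 14.4 kcal/mol for the isopropoxy member and 24.9 kcal/mol for the 3-furyl member.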